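Question: when `C[C:3](C)=[CH:8]N` and `[O:2]=[CH:6]O` join to give `CC1(C)OC(O)C1N`, how high is the barrier, how long are the two new bonds at the saddle point, and where on the path does that saddle point lie?

The forecaster thought at once of a thermal joining of two double bonds into an oxetane ring. It reasoned that such a closure would go through an orbitally disfavoured approach. The forecaster argued that the amino group on C8 should push electron density toward C3. It reasoned that C3 would then have to bond to the electron-rich end of the carbonyl group. The forecaster judged that C8 should carry some positive character next to nitrogen, and it thought that this carbon would pair poorly with the electrophilic C6. From the mismatch and the disfavoured topology the forecaster expected a high barrier. For the geometry, the forecaster reasoned that the carbon ends should need more overlap, so it expected the carbon-carbon contact to be the shorter of the two. The forecaster assumed that the cost of the small ring would be paid only as the bonds close, and it concluded that the transition state should sit midway along the path.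

Now the structures and the calculation. As drawn, C8-C6 forms and C3-O2 forms, and the reacting atoms make a ring of four atoms at the transition state. To fix the names, partner A is `C[C:3](C)=[CH:8]N`, which bears C3 and C8, and partner B is `[O:2]=[CH:6]O`, which bears O2 and C6. The optimised saddle point has C8-C6 at 1.76 Å at the transition state. On this carbon-carbon distance, the forecast of 2.05 Å for C8-C6 was 0.29 Å too long. The same structure shows C3-O2 at 2.18 Å. The forecast of 2.25 Å for C3-O2 was 0.07 Å too long, which counts as a hit. At the far side the path arrives at C8-C6 at 1.55 Å at the product end of the path and C3-O2 at 1.46 Å.

A convention is needed for what comes next: by bond order is meant the Wiberg bond order in the IAO basis, by charge the IAO charge, at B3LYP-D3(BJ)/def2-SVP. Between the two molecules, partner A has given up 0.39 e of charge at the transition state. Among the atoms of the ring, C3 goes from -0.05 e on C3 at the reactant end of the path to 0.26 e on C3 at the transition state. Its partner atom goes from -0.44 e on O2 at the reactant end of the path to -0.64 e on O2 at the transition state. For the new bonds, C8-C6 stands at 65% of its change in bond order, and C3-O2 stands at 28% of its change in bond order. Averaged over the pair, the two forming bonds have made 47% of their change in bond order on average. As to the place of the saddle point on the path, the blind forecast that the transition state would be central holds: this is a central transition state.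

The height remains. For the energies, the level is ωB97M-V/def2-TZVP//B3LYP-D3(BJ)/def2-SVP in the gas phase and the energies are given in electronic energy, unless something else is named; a barrier is counted from the separated molecules. Split into its parts, the 19.2 kcal/mol of electronic energy to distort partner A, the 28.5 kcal/mol of electronic energy to distort partner B and the electronic interaction energy of 5.6 kcal/mol between them add up to the barrier of 53.3 kcal/mol in electronic energy above the separated molecules at B3LYP-D3(BJ)/def2-SVP in the gas phase. The single-point calculation on that geometry yields a barrier in electronic energy above the separated molecules at ωB97M-V/def2-TZVP//B3LYP-D3(BJ)/def2-SVP in the gas phase that comes to 53.4 kcal/mol. Regarding this height, the blind forecast of 40.0 kcal/mol for the barrier in electronic energy above the separated molecules at ωB97M-V/def2-TZVP//B3LYP-D3(BJ)/def2-SVP in the gas phase was 13.4 kcal/mol too low.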